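`CC[N:4]([SiH3:1])[C:5](C)=[O:8]>>CC/[N:4]=[C:5](\C)[O:8][SiH3:1]`

`C[C:5](=[O:8])[N:4](c1cccnc1)[SiH3:1]>>C/[C:5]([O:8][SiH3:1])=[N:4]\c1cccnc1`

Each of the two reactions drawn here, read from left to right, is a 1,3-shift of a silyl group from nitrogen to oxygen.

Same core in the ethyl member and the 3-pyridyl member: an acetamide whose nitrogen, N4, carries a silyl group through silicon Si1. C5 is the carbonyl carbon, O8 is its oxygen, and a methyl group sits on C5. N4 has three substituents in each reactant: Si1, C5 and the group that varies.

In both members, Si1-N4 breaks and Si1-O8 forms, which puts the silyl group on O8. N4-C5 rises to a double bond and C5-O8 drops to a single bond. Each product is a silyl imidate: C5 still has its methyl group, with a single bond to O8 and a double bond to N4.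

The one changed group sits directly on N4, a reacting atom, and each product still has it there. In the ethyl member it is a two-carbon chain attached through its methylene carbon. In the 3-pyridyl member it is a pyridine ring of six atoms, attached through a ring carbon with one carbon between that point and the ring nitrogen. That ring nitrogen carries no label and has no bond that forms or breaks.

Which barrier is the lower is said only for gaps over 1.0 kcal/mol; one set of geometries, from B3LYP-D3(BJ)/def2-SVP, serves both levels; the numbers compared are electronic energies in the gas phase; both members' barriers are counted from the reactant at its lowest located minimum.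

The barriers at B3LYP-D3(BJ)/def2-SVP are 13.6 kcal/mol for the ethyl member and 12.0 kcal/mol for the 3-pyridyl member: the two lie 1.6 kcal/mol apart, and the 3-pyridyl member has the lower barrier.

For the ethyl member the barrier at B3LYP-D3(BJ)/def2-TZVP is 12.8 kcal/mol, for the 3-pyridyl member it is 11.4 kcal/mol; between the two lies a gap of 1.4 kcal/mol, the 3-pyridyl member being the lower.

The barriers move by -0.8 kcal/mol for the ethyl member and by -0.6 kcal/mol for the 3-pyridyl member between B3LYP-D3(BJ)/def2-SVP and B3LYP-D3(BJ)/def2-TZVP: the gap (the 3-pyridyl member's barrier less the ethyl member's) goes from -1.6 kcal/mol to -1.4 kcal/mol and so moves by 0.2 kcal/mol.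

Among 244 counted pairs that 171 reactions of the class form, the sizes of the moves have these medians: 0.5 kcal/mol for a barrier, 0.2 kcal/mol for a gap; for eight of ten gaps the move is 0.4 kcal/mol or less; counted over the 162 pairs whose gap is called at B3LYP-D3(BJ)/def2-SVP: the same order at B3LYP-D3(BJ)/def2-TZVP in 150, the other order in none, too close to call in 12; this pair is one of those counted.

For a further pair of this class, the gap at B3LYP-D3(BJ)/def2-SVP stands for the gap at B3LYP-D3(BJ)/def2-TZVP, give or take 0.4 kcal/mol in eight cases of ten; a single barrier is another matter: its median move, 0.5 kcal/mol, is at least twice the gap's, 0.2 kcal/mol; what is counted is how the change of level carries through a pair, not the error of either level.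

This pair's own move of the gap, 0.2 kcal/mol, lies within the 0.4 kcal/mol of eight in ten; the 3-pyridyl member has the lower barrier at B3LYP-D3(BJ)/def2-SVP and at B3LYP-D3(BJ)/def2-TZVP alike: the order holds.

How often such an estimate holds was counted on some computed cases of the class; for further cases it may hold less often.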